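The question is how high the barrier of the step `C/[N+:7]([CH2-:4])=[CH:3]/[C:2](C)=O.FC(F)C[C:8]#[CH:9]>>C[N:7]1[CH2:4][CH:9]=[C:8](CC(F)F)[C@H:3]1[C:2](C)=O` stands, how long its two forming bonds are at the transition state, and what that transition state looks like.

The forecaster reasoned that only pi bonds turn into sigma bonds here, and it concluded that the transition state should sit well before the product geometry. The step drawn here, read from left to right, is a 1,3-dipolar cycloaddition of an azomethine ylide to an alkyne. Partner A is `[CH2-:4]/[N+:7](C)=[CH:3]\[C:2](C)=O`, which bears C2, C3, C4 and N7, and partner B is `[CH:9]#[C:8]CC(F)F`, which bears C8 and C9. Two bonds form, C3-C8 and C4-C9, and a five-membered ring closes through N7. C3 and C4 are the two ends of the dipole, joined through N7. C8 and C9 are the two carbons of the triple bond, and C8-C9 stays in the ring as a double bond, while the C3-N7 double bond becomes a single bond. C3 bears the acetyl group, C4 is a methylene end, C8 bears the difluoroethyl group and C9 bears a hydrogen.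

The forecaster argued that the acetyl group would spread the negative charge of the ylide and leave a less nucleophilic dipole. It thought that the difluoroethyl group would do little to activate the alkyne. Both features should push the barrier upward, and alkynes should react somewhat more reluctantly than alkenes with these dipoles. The forecaster assumed that C4 would carry the larger share of the nucleophilicity of the ylide, and it expected C4-C9 to be the shorter and more advanced bond. C3-C8 between the two substituted carbons should lag behind it. With both distances well above a final single bond and the ring still open, the transition state should be early.

The calculation now takes over, beginning with the geometry. Along the path the bonds change in one stage. The saddle point on that path has a single imaginary frequency of 354i cm-1. C3-C8 makes up 25% of the stretching of the two forming bonds in the imaginary mode, and C4-C9 makes up 75% of the stretching of the two forming bonds in the imaginary mode. The optimised structure has C3-C8 measuring 2.58 Å at the transition state. The forecast of 2.42 Å for C3-C8 proved 0.16 Å too short. At the methylene end, the same structure shows C4-C9 measuring 2.25 Å, and the forecast of 2.22 Å for C4-C9 proved 0.03 Å too short, which counts as a hit. The finished ring has C3-C8 measuring 1.51 Å at the product end of the path and C4-C9 measuring 1.50 Å.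

Turning from lengths to bonding, bond orders are Wiberg bond orders in the IAO basis and charges are IAO charges, at B3LYP-D3(BJ)/def2-SVP. The two new bonds stand at a bond order of 0.18 for C3-C8 at the transition state and a bond order of 0.30 for C4-C9. The bonds already present in the reactants carry a bond order of 2.58 for C8-C9, a bond order of 1.17 for C3-C2 and a bond order of 1.38 for C4-N7. C3-C8 has covered 18% of the way to its product bond order, and C4-C9 has covered 29% of the way to its product bond order. On average the two forming bonds stand at 24% of their change in bond order, with a synchronicity of 0.77 at the transition state. The blind forecast that the transition state would be early holds: the saddle point is early. Charge moves across as well: partner A has given up 0.09 e of charge at the transition state, and partner B has taken up 0.09 e of charge at the transition state.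

Now the energy. Energies are given in electronic energy at ωB97M-V/def2-TZVP//B3LYP-D3(BJ)/def2-SVP in the gas phase and a barrier is counted from the separated molecules, unless something else is named. Across the whole step the calculation arrives at a reaction energy of -72.4 kcal/mol between the separate, relaxed molecules of the two sides, in electronic energy at ωB97M-V/def2-TZVP//B3LYP-D3(BJ)/def2-SVP in the gas phase. Bending the reactants into their saddle-point shapes has its cost: the electronic distortion energy of partner A at B3LYP-D3(BJ)/def2-SVP in the gas phase, 8.4 kcal/mol, and that of partner B, 8.9 kcal/mol, are about the same. Against that cost stands an electronic interaction energy of -15.0 kcal/mol between the two distorted partners at the transition state at B3LYP-D3(BJ)/def2-SVP in the gas phase. Keeping the structures of the saddle point and of the minima on both sides as B3LYP-D3(BJ)/def2-SVP gave them, the barrier in electronic energy above the separated molecules in the gas phase is 2.2 kcal/mol at B3LYP-D3(BJ)/def2-SVP, 4.5 kcal/mol at M06-2X/6-311+G(d,p), 4.4 kcal/mol at ωB97X-D/def2-SVP, 7.1 kcal/mol at ωB97X-D/def2-TZVP and 5.7 kcal/mol at ωB97M-V/def2-TZVP. The blind forecast of 17.0 kcal/mol for the barrier in electronic energy above the separated molecules at ωB97M-V/def2-TZVP//B3LYP-D3(BJ)/def2-SVP in the gas phase proved 11.3 kcal/mol too high.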